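`CC(C)(C)[S@@:9](=O)[O:5][CH2:7][C:1](C(=O)C(F)(F)F)=[CH2:4]`

C4-S9 has to form and C7-O5 has to break in `CC(C)(C)[S@@:9](=O)[O:5][CH2:7][C:1](C(=O)C(F)(F)F)=[CH2:4]>>CC(C)(C)[S:9](=O)([CH2:4][C:1](C(=O)C(F)(F)F)=[CH2:7])=[O:5]`. I read the left side atom by atom. S9 carries the tert-butyl group, a second oxygen and O5. O5 is tied to the methylene carbon C7, and C7 is tied to C1. C1 holds the trifluoromethyl ketone group and the double bond to the methylene end C4. On the right, S9 is bonded to C4 and keeps O5. So O5-S9 rises to a double bond, C4-C1 drops to a single bond and C1-C7 rises to a double bond.

As drawn, from left to right, this step is a [2,3] rearrangement of an allyl sulfinate to an allyl sulfone.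

Now I place the path. At the saddle point the reacting atoms form a ring of five atoms: S9, O5, C7, C1 and C4. That saddle point and the minima on both sides were optimised at B3LYP-D3(BJ)/def2-SVP. Every other level I use is a single point on those geometries. How high is the barrier? How far does the number differ from level to level? What does the dispersion term do to it? I take these one at a time.

I fix my terms. The setting, unless another is named: electronic energy, B3LYP-D3(BJ)/def2-SVP, the gas phase, with a barrier measured from the reactant at its lowest located minimum.

I begin with the shifts, and with the dispersion term. At B3LYP-D3(BJ)/def2-SVP, in electronic energy, the D3(BJ) dispersion term lowers the barrier, counted from the reactant at its lowest located minimum, by 2.7 kcal/mol. I stay on the same basis set and take the next functional. Set against B3LYP-D3(BJ)/def2-SVP, PBE0-D3(BJ)/def2-SVP//B3LYP-D3(BJ)/def2-SVP lowers the barrier, counted from the reactant at its lowest located minimum, by 4.1 kcal/mol; both barriers are in electronic energy in the gas phase. Then I turn to the pair that shares a different basis set. Set against B3LYP-D3(BJ)/def2-SVP, M06-2X/def2-TZVP//B3LYP-D3(BJ)/def2-SVP lowers the barrier, counted from the reactant at its lowest located minimum, by 3.3 kcal/mol; both barriers are in electronic energy in the gas phase. I commit to that and go on to its partner. Set against B3LYP-D3(BJ)/def2-SVP, ωB97M-V/def2-TZVP//B3LYP-D3(BJ)/def2-SVP lowers the barrier, counted from the reactant at its lowest located minimum, by 4.3 kcal/mol; both barriers are in electronic energy in the gas phase.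

Now the barriers themselves, in the same order. I start where the geometry was found, and the calculation gives a 27.0 kcal/mol barrier in electronic energy above the reactant at its lowest located minimum at B3LYP-D3(BJ)/def2-SVP in the gas phase. Next in line stands a 29.7 kcal/mol barrier in electronic energy above the reactant at its lowest located minimum at B3LYP/def2-SVP//B3LYP-D3(BJ)/def2-SVP in the gas phase. Then I write down a 22.9 kcal/mol barrier in electronic energy above the reactant at its lowest located minimum at PBE0-D3(BJ)/def2-SVP//B3LYP-D3(BJ)/def2-SVP in the gas phase. For the pair I note a 23.7 kcal/mol barrier in electronic energy above the reactant at its lowest located minimum at M06-2X/def2-TZVP//B3LYP-D3(BJ)/def2-SVP in the gas phase. Its partner has a 22.7 kcal/mol barrier in electronic energy above the reactant at its lowest located minimum at ωB97M-V/def2-TZVP//B3LYP-D3(BJ)/def2-SVP in the gas phase.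

One question is left. What about the product, set against the reactant? I keep the same order of levels. I start with a reaction energy that comes to 1.2 kcal/mol in electronic energy between the reactant and the product, each at its lowest located minimum at B3LYP-D3(BJ)/def2-SVP in the gas phase. Next I take a reaction energy that comes to 4.4 kcal/mol in electronic energy between the reactant and the product, each at its lowest located minimum at B3LYP/def2-SVP//B3LYP-D3(BJ)/def2-SVP in the gas phase. Then comes a reaction energy that comes to -2.7 kcal/mol in electronic energy between the reactant and the product, each at its lowest located minimum at PBE0-D3(BJ)/def2-SVP//B3LYP-D3(BJ)/def2-SVP in the gas phase. For the pair I note a reaction energy that comes to -9.9 kcal/mol in electronic energy between the reactant and the product, each at its lowest located minimum at M06-2X/def2-TZVP//B3LYP-D3(BJ)/def2-SVP in the gas phase. Its partner has a reaction energy that comes to -11.7 kcal/mol in electronic energy between the reactant and the product, each at its lowest located minimum at ωB97M-V/def2-TZVP//B3LYP-D3(BJ)/def2-SVP in the gas phase.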